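`C/[N:6]=[N+:8](\C)[N-:4]C(=O)C(F)(F)F.C1CC1[CH:5]=[CH2:1]`

The bonds to be made are N6-C1 and N4-C5, in this reaction as drawn: `C/[N:6]=[N+:8](\C)[N-:4]C(=O)C(F)(F)F.C1CC1[CH:5]=[CH2:1]>>C[N:6]1[N:8](C)[N:4](C(=O)C(F)(F)F)[C@@H:5](C2CC2)[CH2:1]1`. As drawn, from left to right, this step is a 1,3-dipolar cycloaddition of an azimine to an alkene.

What does the first molecule bring? It is an open chain of three nitrogens, N6, N8 and N4. N6 carries a methyl group and is double-bonded to N8. N8, the middle atom of the chain, carries the second methyl group and the formal positive charge. N4 carries the formal negative charge and a trifluoroacetyl group, a carbonyl whose carbon is joined to a trifluoromethyl group.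

What does the second molecule bring? Its double bond joins C1 and C5. C1 is a methylene end with two hydrogens. C5 carries one hydrogen and a cyclopropyl group.

Which atoms pair up? N6, the methyl-bearing end of the chain, pairs with the methylene end C1, and N4, the acylated end, pairs with C5. N6-N8 drops to a single bond, and C1-C5 drops to a single bond.

What is new in the product? The molecule `C[N:6]1[CH2:1][C@H:5](C2CC2)[N:4](C(=O)C(F)(F)F)[N:8]1C` has a saturated five-membered ring of three nitrogens and two carbons, and it carries no formal charges. C5 is now a stereocentre, bearing the cyclopropyl group, one hydrogen, C1 and N4.

Both barriers count from the separated molecules, at B3LYP-D3(BJ)/def2-SVP in the gas phase, with geometries and harmonic frequencies of that level; in this class two molecules meet at the saddle point. The path computed for this step runs through the exo saddle point. To the electronic barrier is added the change in zero-point energy, the energy that a molecule's vibrations keep even at absolute zero. With zero-point energy the barrier of this step reads 4.1 kcal/mol, in electronic energy 2.4 kcal/mol: they differ by the correction, +1.7 kcal/mol. Over 198 counted steps of the class: a median correction of +1.6 kcal/mol, +1.2 kcal/mol to +2.0 kcal/mol for four in five; this step's correction lies inside that range. An estimate for a further step of the class: its electronic barrier and 1.6 kcal/mol on top, give or take 0.4 kcal/mol; at least four counted steps in five bear that out. Tried on this step: 2.4 kcal/mol and 1.6 kcal/mol add up to 4.0 kcal/mol; the calculation gives 4.1 kcal/mol: 0.1 kcal/mol off, inside the margin. This step's electronic barrier is better taken from ωB97M-V/def2-TZVP, which on the same geometries gives 11.3 kcal/mol.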